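Which bonds are made, which are broken? I write the step down and read its labels: `c1([c:7]c(O)cc(O)c1Cc1c(=O)c2cc(F)c(-c3cc(nc(C)c3)C)c(c2n(C2CC2)c1)F)OC[CH:8]=[CH2:3]>>c1(O)cc([c:7]2[CH2:3][CH:8]COc2c1Cc1c(c2c(n(c1)C1CC1)c(c(c(c2)F)-c1cc(nc(C)c1)C)F)=O)O`. C3-C7 forms. C3-C8 becomes a single bond. Nothing on my list breaks outright.

The drawing shows a closure of a six-membered ring by an aryl radical on an allyl group.

Now the neighbours. C7 is the aromatic ring carbon that carries the radical. One neighbour of C7 bears a hydroxy group. The other neighbour bears the oxygen of the allyl group. C8 is the inner alkene carbon, and it carries the methylene bound to that oxygen. C3 is the terminal methylene carbon. So the tether runs from the ring through the oxygen, then the methylene, then C8, to C3. In the drawn product C8 is the radical centre. I count six atoms in the new ring of the product.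

Now I go to the transition state. How close are C3 and C7 there? How much has C3-C8 changed there? I take the reactant as my reference: it has C3-C8 measuring 1.32 Å in the path's first minimum. The transition state has C3-C7 at 2.31 Å in the transition state and a C3-C8 distance of 1.35 Å in the transition state. The product has C3-C7 of length 1.51 Å at the end of the path and a C3-C8 distance of 1.48 Å at the product end of the path.

Geometry done. What is the barrier? Where does the step finish?

On energies: the measure is gas-phase electronic energy, from the path's first minimum. The neural network potential OrbMol v2 supplied both energies and geometries. I commit to the height: the step needs a barrier of 7.3 kcal/mol. The step finishes with a -39.6 kcal/mol reaction energy between the path's two minima. The path began from one starting conformer. The potential was trained to match ωB97M-V with def2-TZVPD.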